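The drawn structures come first: `COc1c(OC)cc([C@H]([OH:1])[C@H](Oc2c(OC)cc(/C=C/C)cc2)C)cc1.N1(c2cc[n+:7](cc2)[C:5](=O)C(C)C)CCCC1.CC(=O)[O-:6]>>CC(C)[C:5](=O)[O:1][C@H]([C@H](Oc1ccc(cc1OC)/C=C/C)C)c1cc(c(OC)cc1)OC.[OH:6]C(C)=O.c1c(N2CCCC2)cc[n:7]c1`. The substrate carries a secondary hydroxyl group, O1 with H1, on a carbon that also bears a dimethoxyphenyl ring and a neighbouring carbon with an aryl ether oxygen. The isobutyryl pyrrolidinopyridinium holds the acyl carbon C5 on the positively charged ring nitrogen N7, with the pyrrolidine ring opposite N7 on the pyridine ring. The acetate bears its negative charge on O6. On the right of the arrow stand an isobutyrate ester of the substrate, acetic acid with the former H1 on O6, and the neutral pyrrolidinopyridine. O1-C5 and H1-O6 form, while C5-N7 and O1-H1 break.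

What happens here is an acyl transfer from an acyl pyridinium ion to an alcohol, with a carboxylate taking the proton.

The forecaster saw the drawings, the changing bonds, the method and what was asked, but no number. The forecaster reasoned that O1 would attack C5 while acetate removed H1 as a general base. The forecaster pictured the reactants as a tightly bound ion pair, with acetate holding the alcohol proton close to the positively charged ring. The forecaster expected the barrier to pay for distorting the planar acyl group toward a tetrahedral carbon and for partly giving up the contact between acetate and the cation. The forecaster reasoned that a highly electrophilic carbonyl and a strongly basic acetate in the gas phase would keep the barrier in check. It also reasoned that the branched isobutyryl group and the substituted secondary alcohol should add to the cost at C5.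

For the proton, the forecaster argued that an alcohol should be a poor nucleophile until it has lost much of its proton. It reasoned that bonding to the cationic acyl carbon would make the hydroxyl group far more acidic. The forecaster concluded that H1 should lie past the midpoint at the transition state, nearer O6 than O1. The forecaster thought acetate a weaker base than a free alkoxide, so the transfer should remain incomplete while O1 was only partly bonded.

The neural network potential OrbMol v2 supplied the energies and structures. The potential aims to copy ωB97M-V with def2-TZVPD. The electronic energies were corrected by a small network trained on like steps at the potential's target DFT level. The zero is the path's first minimum, with gas-phase electronic energy; at the start of the path the molecules form a single complex.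

The step as drawn carries a reaction energy that comes to -16.0 kcal/mol between the minima at either end, where the products remain together as one complex. For the climb to the saddle point, the calculation arrives at a barrier that comes to 5.2 kcal/mol. The blind guess of 13.0 kcal/mol for the barrier came out 7.8 kcal/mol too high. The barrier is counted from one conformer and arrangement of the partners, and a lower one may exist.

The geometries come next. GFN2-xTB gave the Wiberg bond orders. At the acyl carbon, the optimised structures show an O1-C5 distance of 1.37 Å at the path's end and O1-C5 at 1.94 Å at the saddle. On the pyridine side they show a C5-N7 length of 1.48 Å at the path's start and C5-N7 at 1.53 Å at the saddle. The two bonds at C5 have an O1-C5 bond order of 0.34 and a C5-N7 bond order of 0.82. Around H1, the saddle point has an O1-H1 bond order of 0.43 and an H1-O6 bond order of 0.39.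

On the alcohol side of H1, the computed structures have O1-H1 at 0.98 Å at the start of the path and O1-H1 at 1.18 Å in the transition state. The forecast of 1.34 Å for O1-H1 was 0.16 Å too long. On the acetate side, the corresponding values are H1-O6 at 0.98 Å in the path's last minimum and H1-O6 at 1.24 Å at the saddle. The guess of 1.12 Å for H1-O6 was 0.12 Å too short. Electronic energies contain no zero-point energy, and a hydrogen moves in this step. At the end of this path the pyridine has left the carbon; a shallow tetrahedral adduct on the way is not ruled out at the reference level.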